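A forecaster working blind saw the structures, the bonds that change, the level and the medium; every number of the calculation stayed out of its sight. The step as drawn is `C1CC1[NH2+:4][BH3-:3].FC(F)(F)[C:1](c1ccoc1)=[O:5]>>C1CC1[NH:4][BH2:3].FC(F)(F)[C@@H:1](c1ccoc1)[OH:5]`. The step drawn here, read from left to right, is a transfer of two hydrogens from an amine borane to a carbonyl group. Partner A is `[BH3-:3][NH2+:4]C1CC1`, which bears B3, H3, N4 and H4, and partner B is `[O:5]=[C:1](c1ccoc1)C(F)(F)F`, which bears C1 and O5.

The drawn structures fix what must change. B3-H3 breaks and H3-C1 forms; H4-N4 breaks and H4-O5 forms, while C1-O5 drops to a single bond. C1 bears the trifluoromethyl group and a furan ring, and N4 bears a cyclopropane ring.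

The forecaster reasoned that the trifluoromethyl group would make C1 very electrophilic and the carbonyl easy to polarize. The furan ring was thought to counteract this slightly. The forecaster expected the proton on N4 to be reasonably acidic and the hydride on B3 to be loosely held. The forecaster concluded that the barrier should be clearly lower than for an unactivated ketone. At the transition state B3-H3 should be noticeably stretched and still unbroken, and H4 should still sit closer to N4 than to O5. The forecaster reasoned that the hydride transfer would stand about midway and that the proton transfer would trail; it judged that the transition state would be central overall.

For the energies, unless the sentence names something else, read every energy as electronic energy with zero-point energy at ωB97M-V/def2-TZVP on geometries from B3LYP-D3(BJ)/def2-SVP in the gas phase and every barrier as measured from the separated molecules. For the step as a whole the calculation arrives at a -23.2 kcal/mol reaction energy at ωB97M-V/def2-TZVP//B3LYP-D3(BJ)/def2-SVP in the gas phase, in electronic energy with zero-point energy, between the separate, relaxed molecules of the two sides. The orbitals of the two partners come next: the gap from the HOMO of partner B to the LUMO of partner A at B3LYP-D3(BJ)/def2-SVP, 7.9 eV, is larger than the gap from the HOMO of partner A to the LUMO of partner B at B3LYP-D3(BJ)/def2-SVP, 5.1 eV. The cost of reaching the transition-state shape is a matter of two partners, and the electronic distortion energy of partner B at B3LYP-D3(BJ)/def2-SVP in the gas phase, 15.1 kcal/mol, is smaller than that of partner A, 16.6 kcal/mol. Against this cost stands an electronic interaction energy of -36.1 kcal/mol between the two distorted partners at the transition state at B3LYP-D3(BJ)/def2-SVP in the gas phase.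

The height of the pass can now be read from two starting points. The computed profile has a barrier of 8.7 kcal/mol at ωB97M-V/def2-TZVP//B3LYP-D3(BJ)/def2-SVP in the gas phase, in electronic energy with zero-point energy, above the complex of the two partners. Next comes a barrier of 1.0 kcal/mol at ωB97M-V/def2-TZVP//B3LYP-D3(BJ)/def2-SVP in the gas phase, in electronic energy with zero-point energy, above the separated molecules. The blind forecast of 17.0 kcal/mol for the barrier in electronic energy with zero-point energy above the separated molecules at ωB97M-V/def2-TZVP//B3LYP-D3(BJ)/def2-SVP in the gas phase proved 16.0 kcal/mol too high.

Geometry is the next question. The path runs in one stage. At the boron end of the hydride's route, the optimised structures have B3-H3 measuring 1.22 Å at the reactant end of the path and B3-H3 measuring 1.37 Å at the transition state. The forecast of 1.38 Å for B3-H3 proved 0.01 Å too long, which counts as a hit. The carbon end of that route has H3-C1 measuring 1.11 Å at the product end of the path and H3-C1 measuring 1.42 Å at the transition state. On the proton's route, the nitrogen end has H4-N4 measuring 1.03 Å at the reactant end of the path and H4-N4 measuring 1.11 Å at the transition state. The oxygen end of the same route has H4-O5 measuring 0.97 Å at the product end of the path and H4-O5 measuring 1.45 Å at the transition state. The forecast of 1.55 Å for H4-O5 proved 0.10 Å too long, which counts as a hit.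

Bond orders give a second view of the same saddle point, and the charges are IAO charges and the bond orders are of Wiberg's kind, in the IAO basis, at B3LYP-D3(BJ)/def2-SVP. For the two bonds that form, the bond order of H4-O5 at the transition state, 0.23, is smaller than that of H3-C1, 0.39. For the two that break, the bond order of H4-N4 at the transition state, 0.66, is larger than that of B3-H3, 0.52. The carbonyl and the boron-nitrogen link show a C1-O5 bond order of 1.39 at the transition state and a B3-N4 bond order of 0.88. On the hydride's route, B3-H3 stands at 47% of its change in bond order, and H3-C1 stands at 43% of its change in bond order. On the proton's route, H4-O5 stands at 24% of its change in bond order, and H4-N4 stands at 23% of its change in bond order. Of these two proton bonds, along the path H4-O5 and H4-N4 change together. Across the full set, the four forming and breaking bonds have made 34% of their change in bond order on average at the transition state. The blind forecast that the transition state would be central does not hold: this is an early transition state.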